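`COC(=O)[N-:9]/[N+:4](C)=[N:2]/C.c1csc([C:3]#[CH:6])c1>>COC(=O)[N:9]1[N:4](C)[N:2](C)[C:3](c2cccs2)=[CH:6]1`

`COC(=O)[N-:9]/[N+:4](C)=[N:2]/C.c1coc([C:3]#[CH:6])n1>>COC(=O)[N:9]1[N:4](C)[N:2](C)[C:3](c2ncco2)=[CH:6]1`

One class holds both reactions shown: taken from left to right as drawn, either one is a 1,3-dipolar cycloaddition of an azimine to an alkyne.

Both reactions start from the same azimine on the left-hand side: a chain of three nitrogens, N9, N4 and N2, with a methyl on N4, a methyl on N2 and a methyl ester group on N9. N4 bears the plus charge and N9 the minus charge. Its partner in each case is a terminal alkyne, with C3 triple-bonded to C6 and a hydrogen on C6.

The right-hand side is one neutral molecule, built around a five-membered ring of N9, N4, N2, C3 and C6. The new bonds are N2-C3 and N9-C6, and these close the ring. No bond between the labelled atoms is gone altogether. N2-N4, double on the left, drops to a single bond, and C3-C6, triple on the left, is a double bond on the right.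

One group differs between the two reactions, and it sits on C3, an atom whose bonds change, on both sides. On the left it is attached to the alkyne carbon, and on the right to the ring carbon that is bonded to N2. In the 2-thienyl member it is a five-membered ring with one sulfur, attached through the carbon next to that sulfur. In the oxazol-2-yl member it is a five-membered ring with one oxygen and one nitrogen, attached through the carbon between them.

In the solvent model no structure is relaxed again: reactants and products stand as optimised in the gas phase; a reaction energy is, for both members, the difference between the separate, relaxed molecules of the two sides, left-hand side subtracted from right-hand side; what is compared throughout is the electronic reaction energy at B3LYP-D3(BJ)/def2-SVP; reaction energies are ranked with their signs, the more negative being the lower, and not ranked at 1.0 kcal/mol or less apart.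

The 2-thienyl member's reaction energy in the gas phase amounts to -66.1 kcal/mol, the oxazol-2-yl member's to -70.9 kcal/mol: a difference of 4.8 kcal/mol, and the oxazol-2-yl member lies lower.

The 2-thienyl member has a reaction energy of -61.5 kcal/mol in a conductor-like polarizable continuum model of toluene, the oxazol-2-yl member one of -66.2 kcal/mol: a difference of 4.7 kcal/mol, and the oxazol-2-yl member lies lower.

On paper, the oxazol-2-yl member's reaction forwards and the 2-thienyl member's backwards add up to an exchange, whose energy is the oxazol-2-yl member's reaction energy less the 2-thienyl member's.

Putting the conductor-like model of toluene in place of the gas phase shifts the 2-thienyl member's reaction energy by +4.6 kcal/mol and the oxazol-2-yl member's by +4.7 kcal/mol; with its sign, the difference is -4.8 kcal/mol before and -4.7 kcal/mol after the change, 0.1 kcal/mol apart.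

For this class the count runs over 570 pairs, which draw on 377 reactions: this change of medium shifts a reaction energy by 3.7 kcal/mol and the difference within a pair by 0.8 kcal/mol, median sizes; in eight pairs out of ten the difference changes by at most 1.7 kcal/mol; a lower member is named in the gas phase in 447 pairs; in the conductor-like model of toluene that member stays lower in 423, gives way in none, and the call is too close in 24; this pair was itself counted.

For a pair of the class that was not counted, the difference in the gas phase is kept as the estimate in the conductor-like model of toluene, with 1.7 kcal/mol either way covering eight cases out of ten; of the 447 ranked pairs the ranking survives in 423; for a single reaction energy the median shift is 3.7 kcal/mol, two times the difference's 0.8 kcal/mol or more; agreement between the two settings is counted; the accuracy of the continuum model is a separate matter.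

This pair's own difference changes by 0.1 kcal/mol between the two settings, within the rule's 1.7 kcal/mol; in the gas phase as in the conductor-like model of toluene, the lower reaction energy belongs to the oxazol-2-yl member.

How often such an estimate holds was counted on some computed cases of the class; for further cases it may hold less often.

With the geometries unchanged, a better level, ωB97M-V/def2-TZVP, gives gas-phase reaction energies of -64.5 kcal/mol for the 2-thienyl member and -68.7 kcal/mol for the oxazol-2-yl member.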